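Let us start with what stands on the board. One partner is `[O-:1][N+:7]#[C:2]Cl`: a chlorine sits on C2, C2 is joined to N7, and N7 carries the oxygen O1 with its formal negative charge. The other partner is `C=CCOC(=O)[CH:3]=[CH2:4]`: C3 bears the ester group, C4 is a plain methylene end, and the allyl group hangs on the ester oxygen, away from the reacting atoms. In the product `C=CCOC(=O)[C@@H:3]1[CH2:4][C:2](Cl)=[N:7][O:1]1` a new bond C2-C4 forms and a new bond O1-C3 forms. The ring oxygen therefore ends up next to the ester-bearing carbon, and the chlorine stays on the carbon that is doubly bonded to nitrogen.

What would one say from the drawing alone? A forecaster reasoned that the chlorine should make the dipole a poorer donor. It reasoned that pairing such a dipole with an acrylate, whose ester should pull density out of the double bond, would leave a climb to be paid. The forecaster judged the s-cis arrangement a comfortable one and expected the allyl tail to be a spectator. For the energy of the whole step, the forecaster argued that two pi bonds would be traded for two sigma bonds in a five-membered ring. It expected the chlorine to take a bit away from the energy released.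

Now we need an energy, and a convention for it: the level is ωB97M-V/def2-TZVP//B3LYP-D3(BJ)/def2-SVP in the gas phase and the energies are given in electronic energy, unless something else is named; a barrier is counted from the separated molecules. For our saddle point, with its ring of five reacting atoms, the calculation gives a barrier of 5.8 kcal/mol in electronic energy above the separated molecules at ωB97M-V/def2-TZVP//B3LYP-D3(BJ)/def2-SVP in the gas phase. On the height of the climb, the blind forecast of 10.5 kcal/mol for the barrier in electronic energy above the separated molecules at ωB97M-V/def2-TZVP//B3LYP-D3(BJ)/def2-SVP in the gas phase lies 4.7 kcal/mol over the calculated value. The product side shows a reaction energy of -58.7 kcal/mol in electronic energy between the separate, relaxed molecules of the two sides at ωB97M-V/def2-TZVP//B3LYP-D3(BJ)/def2-SVP in the gas phase. The blind forecast of -49.0 kcal/mol for the reaction energy in electronic energy between the separate, relaxed molecules of the two sides at ωB97M-V/def2-TZVP//B3LYP-D3(BJ)/def2-SVP in the gas phase lies 9.7 kcal/mol over the calculated value.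

From where do we count? The two partners can form a complex, and from that zero we find a barrier of 11.6 kcal/mol in electronic energy above the complex of the two partners at ωB97M-V/def2-TZVP//B3LYP-D3(BJ)/def2-SVP in the gas phase. At the level of the geometry itself, counted from the complex of the two partners the barrier in electronic energy at B3LYP-D3(BJ)/def2-SVP in the gas phase is 7.9 kcal/mol higher than counted from the separated molecules. Keep basis-set superposition in mind: with a double-zeta basis, partners that sit close use each other's basis functions, so the complex and the saddle point both come out a few kcal/mol too low relative to the separated molecules.

Next we keep the geometries and change the level: the barrier in electronic energy above the separated molecules in the gas phase, always with the saddle point and the minima on both sides as optimised at B3LYP-D3(BJ)/def2-SVP, comes to 0.5 kcal/mol at B3LYP-D3(BJ)/def2-SVP, 8.6 kcal/mol at M06-2X/def2-TZVP, 1.3 kcal/mol at PBE0-D3(BJ)/def2-SVP, 5.6 kcal/mol at ωB97X-D/6-311+G(d,p) and 5.8 kcal/mol at ωB97M-V/def2-TZVP. Against the geometry's own level, going from B3LYP-D3(BJ)/def2-SVP to M06-2X/def2-TZVP//B3LYP-D3(BJ)/def2-SVP, in electronic energy in the gas phase, raises the barrier, counted from the separated molecules, by 8.0 kcal/mol. Likewise, going from B3LYP-D3(BJ)/def2-SVP to ωB97X-D/6-311+G(d,p)//B3LYP-D3(BJ)/def2-SVP, in electronic energy in the gas phase, raises the barrier, counted from the separated molecules, by 5.0 kcal/mol. For the remaining functional, going from B3LYP-D3(BJ)/def2-SVP to PBE0-D3(BJ)/def2-SVP//B3LYP-D3(BJ)/def2-SVP, in electronic energy in the gas phase, moves the barrier, counted from the separated molecules, by 0.8 kcal/mol, which counts as about the same.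

The medium comes at the end. In the polar case, going from the gas phase to a conductor-like polarizable continuum model of acetonitrile at B3LYP-D3(BJ)/def2-SVP, in electronic energy, raises the barrier, counted from the separated molecules, by 1.5 kcal/mol, while going from the gas phase to the SMD (solvation model based on density) continuum model of acetonitrile at B3LYP-D3(BJ)/def2-SVP, in electronic energy, moves the barrier, counted from the separated molecules, by 0.4 kcal/mol, which counts as about the same. For toluene, going from the gas phase to a conductor-like polarizable continuum model of toluene at B3LYP-D3(BJ)/def2-SVP, in electronic energy, moves the barrier, counted from the separated molecules, by 0.8 kcal/mol, which counts as about the same, and going from the gas phase to the SMD (solvation model based on density) continuum model of toluene at B3LYP-D3(BJ)/def2-SVP, in electronic energy, moves the barrier, counted from the separated molecules, by 0.5 kcal/mol, which counts as about the same.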